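The step is drawn as `C[C:9]#[N+:1][N-:4]/[CH:7]=[N:5]/c1cc(F)cc(F)c1>>C[c:9]1[n:1][n:4][cH:7][n:5]1-c1cc(F)cc(F)c1`. A methyl group sits on C9, and C9 is triple-bonded to N1, which carries a formal positive charge. Its neighbour N4 carries a formal negative charge and is joined to C7, a carbon with one hydrogen. C7 is double-bonded to N5, and N5 bears a difluorophenyl group.

Which bonds must change? The new bond drawn is C9-N5, which closes the ring. C9-N1 drops from a triple to a double bond, N4-C7 rises to a double bond, and C7-N5 drops to a single bond. The product has a five-membered ring, with the methyl group and the difluorophenyl group on neighbouring ring atoms. The step drawn here, read from left to right, is a ring closure of an N-imidoyl nitrile imine to a 4H-1,2,4-triazole.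

How high is the barrier, how much energy does the step release, and how far do these numbers differ from level to level? The saddle point and the minima on both sides were optimised at B3LYP-D3(BJ)/def2-SVP, and every other level here is a single point on those structures. What follows is electronic energy at B3LYP-D3(BJ)/def2-SVP in the gas phase, with each barrier counted from the reactant at its lowest located minimum, wherever nothing else is named. The calculation puts the step at a barrier of 6.3 kcal/mol above the reactant at its lowest located minimum, in electronic energy at B3LYP-D3(BJ)/def2-SVP in the gas phase. The ring closure comes out with a reaction energy of -46.6 kcal/mol between the reactant and the product, each at its lowest located minimum, in electronic energy at B3LYP-D3(BJ)/def2-SVP in the gas phase.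

What does B3LYP/6-31G(d) give on those structures? The saddle point stands at a barrier of 6.6 kcal/mol above the reactant at its lowest located minimum, in electronic energy at B3LYP/6-31G(d)//B3LYP-D3(BJ)/def2-SVP in the gas phase. The step as a whole has a reaction energy of -46.1 kcal/mol between the reactant and the product, each at its lowest located minimum, in electronic energy at B3LYP/6-31G(d)//B3LYP-D3(BJ)/def2-SVP in the gas phase. From B3LYP-D3(BJ)/def2-SVP to B3LYP/6-31G(d)//B3LYP-D3(BJ)/def2-SVP the barrier, counted from the reactant at its lowest located minimum, moves by 0.3 kcal/mol: the two values count as about the same; both barriers are in electronic energy in the gas phase.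

And B3LYP-D3(BJ)/6-31G(d), with the same basis set? Here the step has a barrier of 5.2 kcal/mol above the reactant at its lowest located minimum, in electronic energy at B3LYP-D3(BJ)/6-31G(d)//B3LYP-D3(BJ)/def2-SVP in the gas phase. The ring closure comes to a reaction energy of -49.2 kcal/mol between the reactant and the product, each at its lowest located minimum, in electronic energy at B3LYP-D3(BJ)/6-31G(d)//B3LYP-D3(BJ)/def2-SVP in the gas phase. From B3LYP-D3(BJ)/def2-SVP to B3LYP-D3(BJ)/6-31G(d)//B3LYP-D3(BJ)/def2-SVP the barrier, counted from the reactant at its lowest located minimum, falls by 1.1 kcal/mol; both barriers are in electronic energy in the gas phase.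

What of M06-2X/6-31G(d)? This single point yields a barrier of 6.6 kcal/mol above the reactant at its lowest located minimum, in electronic energy at M06-2X/6-31G(d)//B3LYP-D3(BJ)/def2-SVP in the gas phase. For the whole step it yields a reaction energy of -53.8 kcal/mol between the reactant and the product, each at its lowest located minimum, in electronic energy at M06-2X/6-31G(d)//B3LYP-D3(BJ)/def2-SVP in the gas phase. From B3LYP-D3(BJ)/def2-SVP to M06-2X/6-31G(d)//B3LYP-D3(BJ)/def2-SVP the barrier, counted from the reactant at its lowest located minimum, moves by 0.3 kcal/mol: the two values count as about the same; both barriers are in electronic energy in the gas phase.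

Which numbers belong to M06-2X/def2-TZVP, the same functional with another basis set? The saddle point has a barrier of 7.4 kcal/mol above the reactant at its lowest located minimum, in electronic energy at M06-2X/def2-TZVP//B3LYP-D3(BJ)/def2-SVP in the gas phase. The product comes with a reaction energy of -50.2 kcal/mol between the reactant and the product, each at its lowest located minimum, in electronic energy at M06-2X/def2-TZVP//B3LYP-D3(BJ)/def2-SVP in the gas phase.

One level remains: what does ωB97X-D/def2-TZVP give? The step shows a barrier of 6.2 kcal/mol above the reactant at its lowest located minimum, in electronic energy at ωB97X-D/def2-TZVP//B3LYP-D3(BJ)/def2-SVP in the gas phase. The ring closure has a reaction energy of -52.4 kcal/mol between the reactant and the product, each at its lowest located minimum, in electronic energy at ωB97X-D/def2-TZVP//B3LYP-D3(BJ)/def2-SVP in the gas phase. From B3LYP-D3(BJ)/def2-SVP to ωB97X-D/def2-TZVP//B3LYP-D3(BJ)/def2-SVP the barrier, counted from the reactant at its lowest located minimum, moves by 0.1 kcal/mol: the two values count as about the same; both barriers are in electronic energy in the gas phase.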